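Let us put on the board what the forecaster could see: the two drawn structures, the list of bonds that change, the level and the medium. No length, no energy and no bond order of the calculation was in view. The reactant is `C[CH:5]([CH3:7])[CH:3](N)[O:9]O` and the product is `C[CH:5]([O:9]O)[CH:3](N)[CH3:7]`. C3 carries the amino group and the hydroperoxy oxygen O9; its neighbour C5 carries the methyl carbon C7. In the step C3-O9 breaks and C5-O9 forms. C5-C7 breaks and C3-C7 forms. The two groups swap places across the link between C3 and C5, and the reacting atoms form a ring of four atoms at the transition state.

Now the reasoning from the drawing alone. The forecaster pictured both migrating groups in bridged positions over the two carbons, and it thought that such bridging should cost a great deal for the methyl carbon, which has no lone pair to offer. The forecaster reasoned that the nitrogen lone pair could support positive character on C3 as the oxygen leaves. It thought that the oxygen, with its lone pairs, would bridge more readily than the methyl group. The forecaster argued that the other methyl group on C5 should support the charge that would build there as C7 departs. With these helps the barrier was expected to stay high but to lie below that of an unassisted exchange of this kind. The forecaster judged that the two sides should be close in energy, so the transition state should be central. For the two bonds to O9 it expected the oxygen to migrate a little before the methyl group, and it guessed that the breaking bond to C3 would be slightly shorter than the forming bond to C5.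

We turn to the optimised saddle point, which has a single imaginary frequency of 762i cm-1. We start with the oxygen, on the side where it arrives. Here the structure shows a C5-O9 distance of 2.11 Å at the transition state, against a C5-O9 distance of 1.43 Å at the product end of the path. The blind forecast of 2.05 Å for C5-O9 at the transition state came out 0.06 Å too short, which counts as a hit. On the side that the oxygen leaves, we begin from a C3-O9 distance of 1.45 Å at the reactant end of the path, and at the saddle point we find a C3-O9 distance of 2.38 Å at the transition state. The forecast of 1.95 Å for C3-O9 came out 0.43 Å too short. The methyl carbon sits between its two partners with a C5-C7 distance of 2.10 Å and a C3-C7 distance of 2.14 Å.

How far has each bond come? A word on conventions: the bond orders are of Wiberg's kind, in the IAO basis and the charges are IAO charges, at B3LYP-D3(BJ)/def2-SVP. For the oxygen, C3-O9 stands at 92% of its change in bond order at the transition state, while C5-O9 stands at 27% of its change in bond order. For the methyl carbon, C5-C7 stands at 61% of its change in bond order, and C3-C7 stands at 34% of its change in bond order. Over the whole ring, the four forming and breaking bonds have made 53% of their change in bond order on average. As to the place of the saddle point, the blind forecast that the transition state would be central holds: this is a central transition state.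

The energy remains. For the convention, what follows is electronic energy at ωB97M-V/def2-TZVP on geometries from B3LYP-D3(BJ)/def2-SVP in the gas phase wherever nothing else is named, with each barrier counted from the minimum at the reactant end of the path. The two ends of the path are separated by a 3.5 kcal/mol reaction energy in electronic energy between the minima at the two ends of the path at ωB97M-V/def2-TZVP//B3LYP-D3(BJ)/def2-SVP in the gas phase. For the climb itself, the calculation gives a barrier in electronic energy above the minimum at the reactant end of the path at ωB97M-V/def2-TZVP//B3LYP-D3(BJ)/def2-SVP in the gas phase that comes to 90.0 kcal/mol. The blind forecast of 48.0 kcal/mol for the barrier in electronic energy above the minimum at the reactant end of the path at ωB97M-V/def2-TZVP//B3LYP-D3(BJ)/def2-SVP in the gas phase came out 42.0 kcal/mol too low.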